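`[Au+:2]<-1(<-[C:1](C)#[C:3]1c1c(nc(n(c1)CC1(CO)CC=CC1)=O)[NH2:5])<-[P:4](C)(C(C)(C)C)C(C)(C)C`

I start at the metal. Two groups sit next to Au2: the phosphine at P4 and the alkyne C1-C3, held side-on. Here is the step: `[Au+:2]<-1(<-[C:1](C)#[C:3]1c1c(nc(n(c1)CC1(CO)CC=CC1)=O)[NH2:5])<-[P:4](C)(C(C)(C)C)C(C)(C)C>>[Au:2](<-[P:4](C(C)(C)C)(C(C)(C)C)C)[C:3]1c2cn(CC3(CC=CC3)CO)c(nc2[NH2+:5][C:1]=1C)=O`. At the start Au2 carries di-tert-butylmethylphosphine. The source of both geometries and energies is OrbMol v2, which is a neural network potential. Now I walk along the alkyne. C1 carries a methyl group. C3 is bonded to a carbon of a pyrimidinone ring. The next ring carbon carries the amino nitrogen N5, and this is the atom I watch. Further round, a ring nitrogen carries a methylene link to a cyclopentene ring, and that ring also bears a hydroxymethyl group. The step is the closure of a five-membered ring by a neighbouring heteroatom on a gold-bound alkyne. As the drawing has it, C1-N5 forms while Au2-C1 breaks. In the end drawing, Au2 sits on C3 and P4, while C1, C3 and N5 belong to a new ring fused to the pyrimidinone. N5 there carries a positive charge and two hydrogens. The whole is a singly charged cation, taken without a counterion.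

The drawing leaves me with questions. How far is N5 from C1 when the step peaks? C1-N5 is 2.24 Å at the top and 1.52 Å at the finish. When does the gold let go of C1? Au2-C1 is 2.29 Å at the outset, 2.84 Å at the top and 3.08 Å at the finish. Where does the gold settle? Au2-C3 passes from 2.27 Å at the outset to 2.10 Å at the top and to 2.07 Å at the finish. How does the angle at C3 move? At the outset the angle Au2-C3-C1 is 75°, at the top 113°, at the finish 129°. What becomes of the alkyne bond? At the top C3-C1 is 1.27 Å; it is 1.23 Å at the outset and 1.34 Å at the finish. Does the phosphine keep its hold on the gold? At the outset Au2-P4 is 2.32 Å, at the top 2.31 Å, at the finish 2.33 Å. Does the line through the gold stay straight? The angle P4-Au2-C3 is 174° at the top and 177° at the finish.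

Now I want the energies. OrbMol v2 approximates ωB97M-V/def2-TZVPD, and a small network taught at that level on like steps corrected its electronic energies. Zero-point energy is left out of the electronic energies. Barriers count from the starting form, in gas-phase electronic energy, where nothing else is named. I read a 19.3 kcal/mol barrier in electronic energy for this closure. The path was traced from a single starting conformer. Turning to free energy, I note 21.1 kcal/mol as the free energy of activation at 298 K and one atmosphere (low modes after Grimme). Thermal terms stem from the potential without the correction. What does the finish cost me? End minus start comes to 0.5 kcal/mol in electronic energy, and the two count as level. In free energy at 298 K, end minus start is 5.2 kcal/mol. Only this one step of the cycle was computed.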